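`C[C:8](O)=[O:2].C/[CH:7]=[N:4]/[H]`

Six atoms make up the ring in which the bonds change at the saddle point: C8, O2, H4, N4, C7 and H7. The two partners are acetic acid, `C[C:8](O)=[O:2]`, and the imine `C/[CH:7]=[N:4]/[H]`. C8 is the carbonyl carbon of the acid and O2 its doubly bonded oxygen. In the imine, C7 bears H7 and N4 bears H4. The imine hands both hydrogens across the ring. H7-C7 breaks and C8-H7 forms. H4-N4 breaks and O2-H4 forms. The drawn products show the rest. C7-N4 goes from a double to a triple bond in the nitrile `CC#N`. C8-O2 drops to a single bond in the diol `CC(O)O`. The whole step reads `C[C:8](O)=[O:2].C/[CH:7]=[N:4]/[H]>>C[C:7]#[N:4].C[CH:8](O)[OH:2]`.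

The saddle point and the minima on both sides were optimised at B3LYP-D3(BJ)/def2-SVP in the gas phase, and every other level was applied as a single point on those same structures. What is shown is thus one step seen through four levels, and nothing beyond it. How high is the barrier at the level of the geometries? What does each of the other three levels give for it? How do the reaction energies come out?

On conventions, barriers are counted from the separated molecules; unless something else is named they are given in electronic energy, in the gas phase, at B3LYP-D3(BJ)/def2-SVP. For the climb to the six-membered ring, the calculation gives a barrier of 36.3 kcal/mol in electronic energy above the separated molecules at B3LYP-D3(BJ)/def2-SVP in the gas phase. Taking away the dispersion term from the name of the level, the calculation gives a barrier of 40.1 kcal/mol in electronic energy above the separated molecules at B3LYP/def2-SVP//B3LYP-D3(BJ)/def2-SVP in the gas phase. Next in the sequence stands a barrier of 41.6 kcal/mol in electronic energy above the separated molecules at M06-2X/def2-TZVP//B3LYP-D3(BJ)/def2-SVP in the gas phase. The fourth level yields a barrier of 43.9 kcal/mol in electronic energy above the separated molecules at ωB97M-V/def2-TZVP//B3LYP-D3(BJ)/def2-SVP in the gas phase.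

Now the balance between the two sides. At the level of the geometries the calculation gives a 12.5 kcal/mol reaction energy in electronic energy between the separate, relaxed molecules of the two sides at B3LYP-D3(BJ)/def2-SVP in the gas phase. The second level gives a 12.6 kcal/mol reaction energy in electronic energy between the separate, relaxed molecules of the two sides at B3LYP/def2-SVP//B3LYP-D3(BJ)/def2-SVP in the gas phase. The third returns a 5.8 kcal/mol reaction energy in electronic energy between the separate, relaxed molecules of the two sides at M06-2X/def2-TZVP//B3LYP-D3(BJ)/def2-SVP in the gas phase, and the fourth an 8.6 kcal/mol reaction energy in electronic energy between the separate, relaxed molecules of the two sides at ωB97M-V/def2-TZVP//B3LYP-D3(BJ)/def2-SVP in the gas phase.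

There remain the displacements of the barrier against the level of the geometries, taken in the same sequence. According to the calculation, going from B3LYP-D3(BJ)/def2-SVP to B3LYP/def2-SVP//B3LYP-D3(BJ)/def2-SVP, in electronic energy in the gas phase, raises the barrier, counted from the separated molecules, by 3.8 kcal/mol. In the same way, going from B3LYP-D3(BJ)/def2-SVP to M06-2X/def2-TZVP//B3LYP-D3(BJ)/def2-SVP, in electronic energy in the gas phase, raises the barrier, counted from the separated molecules, by 5.3 kcal/mol. Finally, going from B3LYP-D3(BJ)/def2-SVP to ωB97M-V/def2-TZVP//B3LYP-D3(BJ)/def2-SVP, in electronic energy in the gas phase, raises the barrier, counted from the separated molecules, by 7.6 kcal/mol.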